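`C/[CH:5]=[CH:1]/C.CC(C)[C:9](=[O:3])[O:10][OH:7]>>C[C@@H:5]1[C@@H:1](C)[O:7]1.CC(C)[C:9]([OH:3])=[O:10]`

`C/[CH:5]=[CH:1]/C.Fc1cc(F)cc([C:9](=[O:3])[O:10][OH:7])c1>>C[C@@H:5]1[C@@H:1](C)[O:7]1.Fc1cc(F)cc([C:9]([OH:3])=[O:10])c1`

Read from left to right, both reactions drawn here are of one class: each is an epoxidation of an alkene by a peracid (the Prilezhaev reaction).

The single change between the two structures is the group on C9: an isopropyl group in the isopropyl member, a 3,5-difluorophenyl group in the 3,5-difluorophenyl member. Everything else in the drawing is shared. The alkene in both is a four-carbon chain with a trans double bond between C1 and C5 and a methyl group on each of those carbons. In each peracid, C9 carries a double bond to O3 and a single bond to O10, and O10 is bonded to O7, which bears H7.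

In both members, O7 goes over to the alkene: C5-O7 and C1-O7 form, and C5-C1 drops to a single bond. O7-O10 breaks, O7-H7 breaks, and H7-O3 forms. O10-C9 rises to a double bond, and C9-O3 drops to a single bond.

The changed group is bonded directly to C9. C9 keeps its three neighbours, and it sits next to O10, the oxygen that loses O7. The two fluorines sit on the ring, each meta to the ring carbon bonded to C9.

The products as drawn are an epoxide and a carboxylic acid. The epoxide, shared by both members, is a three-membered ring of two carbons and one oxygen, with a methyl group on each carbon. The acid is the peracid short of O7, with the former H7 now on O3, and it carries its member's group on C9.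

Which barrier is the lower is said only for gaps over 1.0 kcal/mol; the two barriers have the same kind of zero: the separated molecules; no structure is optimised anew for either level: the geometries are those of B3LYP-D3(BJ)/def2-SVP; all barriers here are electronic energies in the gas phase.

The barriers at B3LYP-D3(BJ)/def2-SVP are 10.2 kcal/mol for the isopropyl member and 8.2 kcal/mol for the 3,5-difluorophenyl member; the gap is 2.0 kcal/mol, and the lower barrier is the 3,5-difluorophenyl member's.

At ωB97M-V/def2-TZVP the barrier is 21.5 kcal/mol for the isopropyl member and 18.5 kcal/mol for the 3,5-difluorophenyl member; between the two lies a gap of 3.0 kcal/mol, the 3,5-difluorophenyl member being the lower.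

With the change of level the isopropyl member's barrier moves by +11.3 kcal/mol and the 3,5-difluorophenyl member's by +10.3 kcal/mol; taken as the 3,5-difluorophenyl member's barrier less the isopropyl member's, the gap is -2.0 kcal/mol at B3LYP-D3(BJ)/def2-SVP and -3.0 kcal/mol at ωB97M-V/def2-TZVP, a move of 1.0 kcal/mol.

Among 474 counted pairs that 397 reactions of the class form, the sizes of the moves have these medians: 11.5 kcal/mol for a barrier, 0.7 kcal/mol for a gap; for eight of ten gaps the move is 1.3 kcal/mol or less; the order that is called at B3LYP-D3(BJ)/def2-SVP, in 354 pairs, stands at ωB97M-V/def2-TZVP in 334, is turned round in 2 and is too close to call in 18; the class's count takes in this pair too.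

When a further pair of the class is taken up, carry the gap over from B3LYP-D3(BJ)/def2-SVP to ωB97M-V/def2-TZVP unchanged and allow 1.3 kcal/mol, which covers eight cases of ten; a single barrier is another matter: its median move, 11.5 kcal/mol, is at least twice the gap's, 0.7 kcal/mol; what is counted is what the change of level does to a pair's gap, not the error of either level.

Worked on this pair: a move of 1.0 kcal/mol, within the allowance of 1.3 kcal/mol; the order of the two holds, with the 3,5-difluorophenyl member the lower at B3LYP-D3(BJ)/def2-SVP as at ωB97M-V/def2-TZVP.

How often such an estimate holds was counted on some computed cases of the class; for further cases it may hold less often.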